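`CN(C)C(=O)[CH:9]=[N+:7]=[N-:1].C[C:8]1=[CH:6]C1`

Two bonds have to be made: C9-C8 forms and N1-C6 forms. No bond of the drawn structures is broken outright. The partners are `CN(C)C(=O)[CH:9]=[N+:7]=[N-:1]`, a diazo compound that carries a dimethylamide group on the carbonyl carbon next to C9, and `C[C:8]1=[CH:6]C1`, a three-membered carbon ring with a methyl group on C8 of its double bond. The product is `CN(C)C(=O)[C@H:9]1[N:7]=[N:1][C@@H:6]2C[C@:8]12C`.

What do the drawn structures ask of the other bonds? C9-N7 drops to a single bond, and C8-C6 drops to a single bond as well. N7 and N1 stay joined and end as the double bond between the two nitrogens of the new ring. C9, N7 and N1 come from one partner, C8 and C6 from the other. The reacting atoms close a ring of five atoms. The small carbon ring stays fused to the new ring in the product. C8 takes the carbon end of the diazo unit and keeps its methyl group. C6, which carries a hydrogen, takes the terminal nitrogen N1.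

That leaves several things open. Does the path pass through an intermediate? Where on it does the transition state lie? How high is the climb? How do the two new bonds stand against each other along the way?

Two conventions are needed for what comes next. Here by bond order is meant the Wiberg bond order in the IAO basis. As for energies, energies are given in electronic energy at B3LYP-D3(BJ)/def2-SVP in the gas phase, unless something else is named, and a barrier is counted from the complex of the two partners.

Is there a resting place between the reactants and the product? According to the calculation, the path has a single stage.

What do the two contacts look like on the way up to the summit? The things to watch are the two distances between the partners and the bond orders across them: at 25% of the stretch of the path in which the bonds change the electronic energy at B3LYP-D3(BJ)/def2-SVP in the gas phase is 15.5 kcal/mol above the complex of the two partners, with C9-C8 at 2.34 Å (bond order 0.21), N1-C6 at 2.42 Å (0.18).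

Where does the summit itself stand? On the computed path the transition state comes at 31% of the stretch of the path in which the bonds change, and judged by how far the bond changes have come, the transition state is early.

How high is it? The path's own summit gives a barrier of 16.0 kcal/mol in electronic energy above the complex of the two partners at B3LYP-D3(BJ)/def2-SVP in the gas phase. A single-point energy on the same geometries gives a barrier of 18.0 kcal/mol in electronic energy above the complex of the two partners at ωB97M-V/def2-TZVP//B3LYP-D3(BJ)/def2-SVP in the gas phase.

How do the two new bonds stand relative to each other as they grow? For the carbon-carbon contact, C9-C8 is half changed at 44% of the stretch of the path in which the bonds change. For the nitrogen-carbon contact, N1-C6 is half changed at 51% of that stretch.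

What remains to be looked at is the product side, where the five-membered ring is closing and the energy is again counted against the starting complex: at 76% of the stretch of the path in which the bonds change the electronic energy at B3LYP-D3(BJ)/def2-SVP in the gas phase is 15.5 kcal/mol below the complex of the two partners, with C9-C8 at 1.71 Å (bond order 0.87), N1-C6 at 1.92 Å (0.75).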